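Take the bonds before anything else, and read them off the step as drawn: `C[Si](C)(C)C[C@H:2]1[CH:7]=[N:1][CH2:5]1>>C[Si](C)(C)C/[CH:2]=[CH:7]/[N:1]=[CH2:5]`. C2-C5 breaks. C2-C7 rises to a double bond, N1-C5 rises to a double bond, and C7-N1 drops to a single bond. The reactant carries a four-membered ring with one nitrogen in it, and the product is an open chain. The trimethylsilylmethyl group stands on C2 and stays there. The step drawn here, read from left to right, is a four-electron ring opening of a 1-azetine.

So what do you want to know? How high is the barrier of this step? And when you say "the barrier", which number do you mean, given that one saddle point can be quoted in several kinds of energy and from more than one zero? Keep those questions open while we fix our starting convention: barriers are counted from the reactant at its lowest located minimum; unless something else is named they are given in electronic energy, in the gas phase, at ωB97M-V/def2-TZVP//B3LYP-D3(BJ)/def2-SVP.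

Begin with the bare electronic energy. For this step the calculation arrives at a barrier in electronic energy above the reactant at its lowest located minimum at ωB97M-V/def2-TZVP//B3LYP-D3(BJ)/def2-SVP in the gas phase that comes to 33.2 kcal/mol. What happens once vibrations enter? With zero-point energy included, you get a barrier in electronic energy with zero-point energy above the reactant at its lowest located minimum at ωB97M-V/def2-TZVP//B3LYP-D3(BJ)/def2-SVP in the gas phase that comes to 31.3 kcal/mol. Going from electronic energy to electronic energy with zero-point energy at B3LYP-D3(BJ)/def2-SVP in the gas phase lowers the barrier, counted from the reactant at its lowest located minimum, by 1.8 kcal/mol. Enthalpy is the next kind on the list, and here you find a barrier in enthalpy above the reactant at its lowest located minimum at ωB97M-V/def2-TZVP//B3LYP-D3(BJ)/def2-SVP in the gas phase that comes to 31.4 kcal/mol.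

Now for free energy, the kind many of you reach for. The harmonic treatment brings you to a barrier in free energy (harmonic, 1 atm) above the reactant at its lowest located minimum at ωB97M-V/def2-TZVP//B3LYP-D3(BJ)/def2-SVP in the gas phase that comes to 30.9 kcal/mol. Going from electronic energy to free energy (harmonic, 1 atm) at B3LYP-D3(BJ)/def2-SVP in the gas phase lowers the barrier, counted from the reactant at its lowest located minimum, by 2.2 kcal/mol. And the low modes? Their alternative treatment gives you a barrier in free energy (low modes after Grimme, 1 atm) above the reactant at its lowest located minimum at ωB97M-V/def2-TZVP//B3LYP-D3(BJ)/def2-SVP in the gas phase that comes to 31.2 kcal/mol.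

One more choice remains inside a free energy. The standard state says at what pressure or concentration each species is taken to stand when its free energy is quoted. Switch to the concentration scale, and the harmonic route gives a barrier in free energy (harmonic, 1 M) above the reactant at its lowest located minimum at ωB97M-V/def2-TZVP//B3LYP-D3(BJ)/def2-SVP in the gas phase that comes to 30.9 kcal/mol. The other route for the low modes gives a barrier in free energy (low modes after Grimme, 1 M) above the reactant at its lowest located minimum at ωB97M-V/def2-TZVP//B3LYP-D3(BJ)/def2-SVP in the gas phase that comes to 31.2 kcal/mol.

What about the zero? Every barrier so far stands on the reactant at its lowest located minimum. The path also has a starting point of its own, and from that end you have a barrier in electronic energy above the minimum at the reactant end of the path at ωB97M-V/def2-TZVP//B3LYP-D3(BJ)/def2-SVP in the gas phase that comes to 33.2 kcal/mol.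

Where does the step lead? It leads to the open chain `C=N/C=C/C[Si](C)(C)C`. The step has a -4.1 kcal/mol reaction energy in electronic energy between the minima at the two ends of the path at ωB97M-V/def2-TZVP//B3LYP-D3(BJ)/def2-SVP in the gas phase. It also shows a -8.7 kcal/mol reaction energy in electronic energy between the minima at the two ends of the path at B3LYP-D3(BJ)/def2-SVP in the gas phase.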